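Each reacting atom in `FC(F)(F)c1ccc(-[c:4]2[n:10][n:9][cH:1][n:11][n:5]2)cc1.CO[C:7]#[CH:2]>>CO[C:7]1=[CH:2][C@@H:1]2[N:9]=[N:10][C@@:4]1(c1ccc(C(F)(F)F)cc1)[N:5]=[N:11]2` bears one group that can be read from the drawing: a hydrogen atom on C1, a phenyl ring with a para trifluoromethyl group on C4, a methoxy group on C7 and a hydrogen atom on C2. The step drawn here, read from left to right, is a Diels-Alder reaction of an azine with an alkyne. The azine `FC(F)(F)c1ccc(-[c:4]2[n:10][n:9][cH:1][n:11][n:5]2)cc1` is a six-membered tetrazine ring in which C1 and C4 stand opposite each other; C4 is bonded to N5 and N10, C1 to N9 and N11, and the nitrogen pairs N5 with N11 and N10 with N9 complete the ring. The alkyne `[CH:2]#[C:7]OC` has its oxygen atom on C7, and C2 is the terminal carbon. Two bonds form, C4-C7 and C1-C2, joining the two alkyne carbons to the two ring carbons. In the drawing, C4-N5, C4-N10, N9-C1 and N11-C1 each drops to a single bond, N5-N11 and N10-N9 each rises to a double bond, and the triple bond C7-C2 is drawn as a double bond. The product `CO[C:7]1=[CH:2][C@H:1]2[N:11]=[N:5][C@:4]1(c1ccc(C(F)(F)F)cc1)[N:10]=[N:9]2` is bicyclic, with C1 and C4 as bridgeheads linked by three bridges of two atoms each: C7 and C2, N9 and N10, N5 and N11. Each of C1 and C4 now bears four single bonds, and each of C7 and C2 bears one double bond. On geometries from B3LYP-D3(BJ)/def2-SVP throughout: electronic energies in the gas phase, with barriers from the separated molecules. The barrier of this step: 16.3 kcal/mol at M06-2X/def2-TZVP; 16.0 kcal/mol at ωB97M-V/def2-TZVP; the move, -0.3 kcal/mol. In its class the 182 steps computed alike have a median move of -0.2 kcal/mol; eight of ten moves range from -0.7 kcal/mol to +0.2 kcal/mol: this step lies inside that span. The class's median move is small, -0.2 kcal/mol, so it is the allowance that counts; for a next step of this class computed alike, add the class's median to its barrier at M06-2X/def2-TZVP and allow 0.5 kcal/mol either way for the barrier at ωB97M-V/def2-TZVP: in the class itself that held for eight of ten or more of the steps. For this step the sum of 16.3 kcal/mol and the median is 16.1 kcal/mol; the barrier at ωB97M-V/def2-TZVP is 16.0 kcal/mol, 0.1 kcal/mol away, within the allowance; without the median the distance is 0.3 kcal/mol. This step is one of the 182 steps counted.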